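The bonds to be made and broken are read from the labelled reaction `C[C:7]#[N+:5][S-:2].C[C:6](C)=[N:8]CC#N>>C[C:7]1=[N:5][S:2][C:6](C)(C)[N:8]1CC#N`. The step drawn here, read from left to right, is a 1,3-dipolar cycloaddition of a nitrile sulfide to an imine.

The nitrile sulfide `C[C:7]#[N+:5][S-:2]` has C7, N5 and S2 joined in a row. A methyl group stands on C7, N5 carries a formal positive charge and S2 a formal negative charge. C7-N5 is drawn as a triple bond here. The imine `C[C:6](C)=[N:8]CC#N` has a double bond between C6 and N8. Two methyl groups stand on C6, and a cyanomethyl group stands on N8. The product `C[C:7]1=[N:5][S:2][C:6](C)(C)[N:8]1CC#N` is a neutral molecule with a five-membered ring. Two bonds form: C7-N8 links the nitrile carbon to the imine nitrogen, and S2-C6 links the sulfur to the imine carbon. No bond breaks outright. N8-C6 drops to a single bond, and C7-N5 is drawn as a double bond in the product. C6 now bears S2, N8 and its two methyl groups. N8 bears C6, C7 and the methylene end of the cyanomethyl group. C7 bears its methyl group, N8 and N5, and S2 is bonded to N5 and C6.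

Electronic energies in the gas phase are used throughout; reaction energies are differences between the separate, relaxed molecules of the two sides; the two levels differ in how the energy is computed, not in the structures: the geometries are those of B3LYP-D3(BJ)/def2-SVP. At B3LYP-D3(BJ)/def2-SVP this step's reaction energy is -40.9 kcal/mol; at ωB97M-V/def2-TZVP it is -44.8 kcal/mol: a shift of -3.9 kcal/mol. For this class (69 counted steps), the same change of level shifts the reaction energy by -5.4 kcal/mol in the median, by -6.8 kcal/mol to -4.4 kcal/mol in eight of ten; among those counted, this step lies over that span. For a further step of this class, take 5.4 kcal/mol off the value at B3LYP-D3(BJ)/def2-SVP, and the result estimates that step's reaction energy at ωB97M-V/def2-TZVP; 1.4 kcal/mol is the margin (how far that span reaches from its median); such a margin covers the move from one level to the other and says nothing of the error left at the second. This step by the rule: -40.9 kcal/mol less 5.4 kcal/mol comes to -46.3 kcal/mol; the value computed at ωB97M-V/def2-TZVP is -44.8 kcal/mol, a gap of 1.5 kcal/mol, outside the margin.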